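`C/[N:2]=[C:6](\c1ccc(-c2cc(F)cc(F)c2)cc1)[N:3]=[N+:4]=[N-:9]`

Look at the left-hand structure with me. C6 carries an aryl ring, and that ring carries, para to C6, a second ring with two fluorine atoms. C6 is also double-bonded to N2 and holds the azide chain through N3. N2 has a methyl group on it. What about the chain itself? It runs N3, N4, N9, with a formal positive charge on N4 and a formal negative charge on N9.

Now write the step out in full: `C/[N:2]=[C:6](\c1ccc(-c2cc(F)cc(F)c2)cc1)[N:3]=[N+:4]=[N-:9]>>C[n:2]1[c:6](-c2ccc(-c3cc(F)cc(F)c3)cc2)[n:3][n:4][n:9]1`. The step drawn here, read from left to right, is an azide-tetrazole ring closure.

What does the right-hand side show you? The methyl group stays on N2 and the aryl ring stays on C6. The product holds a five-membered ring of four nitrogen atoms and one carbon atom. No atom leaves or arrives, and the two structures are isomers. Which atom of the chain is bonded to N2 on the right? It is N9, the end that carries the formal negative charge on the left. So N2-N9 is the new bond: the two atoms share none on the left and one on the right. Count the bonds: one forms and none breaks. Three others are redrawn in the product's Kekulé form: N2-C6, C6-N3 and N3-N4.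

So you have two questions to carry along the path: where does the transition state lie, and how high does it stand? Barriers are counted from the minimum at the reactant end of the path; unless something else is named they are given in electronic energy, in the gas phase, at B3LYP-D3(BJ)/def2-SVP. The bond orders are of Wiberg's kind, in the IAO basis.

Walk the path from the reactant end with your eye on N2-N9, the bond that closes the ring. 1% into the stretch of the path in which the bonds change, the electronic energy at B3LYP-D3(BJ)/def2-SVP in the gas phase stands at 10.0 kcal/mol above the minimum at the reactant end of the path; N2-N9 is 2.52 Å long (bond order 0.12).

Where does the transition state lie? The transition state lies at 32% of the stretch of the path in which the bonds change, and judged by how far the bond changes have come, the transition state is early. How high does it stand? The path carries a barrier in electronic energy above the minimum at the reactant end of the path at B3LYP-D3(BJ)/def2-SVP in the gas phase that comes to 13.0 kcal/mol. Beside it stands a barrier in electronic energy above the minimum at the reactant end of the path at ωB97M-V/def2-TZVP//B3LYP-D3(BJ)/def2-SVP in the gas phase that comes to 13.8 kcal/mol. How many stages does the path have? The path has a single stage.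

Now return to N2-N9, the bond that joins the methyl-bearing nitrogen to N9. 52% into the stretch of the path in which the bonds change, the electronic energy at B3LYP-D3(BJ)/def2-SVP in the gas phase stands at 11.0 kcal/mol above the minimum at the reactant end of the path; N2-N9 is 1.97 Å long (bond order 0.54). The point at 52% of that stretch is not the path's end: its energy stands 29.0 kcal/mol above the minimum at the product end of the path. The step has a reaction energy in electronic energy between the minima at the two ends of the path at B3LYP-D3(BJ)/def2-SVP in the gas phase that comes to -18.0 kcal/mol.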